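In `C/[CH:8]=[CH:3]/CCC/[CH:5]=[CH:2]/[C:9](Cl)=[CH2:1]>>C[C@H:8]1[CH2:1][C:9](Cl)=[CH:2][C@H:5]2CCC[C@@H:3]21` the bonds to make are C1-C8 and C5-C3. No bond is lost outright. C1-C9, C2-C5 and C8-C3 each drop to a single bond, and C9-C2 rises to a double bond. The chlorine sits on C9 and the methyl group on C8, while three methylene groups tie C3 to C5 and take no part in the bond changes. The product carries a six-membered ring fused to a five-membered ring. The step drawn here, read from left to right, is an intramolecular Diels-Alder reaction.

A chemist reading this wants a number for the climb, and wants to know what that number is worth from one level to another. The saddle point and the minima on both sides were optimised at B3LYP-D3(BJ)/def2-SVP in the gas phase, and the ring fusion at that saddle point is trans. Every other level here is a single point on those same geometries. How high is the barrier at the level of the geometry? How far does the figure differ at each of the other levels? And what does the reaction energy do? One convention covers what comes next: unless something else is named, an energy here is an electronic energy at B3LYP-D3(BJ)/def2-SVP in the gas phase and a barrier is counted from the reactant at its lowest located minimum.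

Take the shifts in turn, beginning with a level that keeps the basis set of the geometry: in electronic energy in the gas phase, the change from B3LYP-D3(BJ)/def2-SVP to B3LYP/def2-SVP//B3LYP-D3(BJ)/def2-SVP raises the barrier, counted from the reactant at its lowest located minimum, by 7.8 kcal/mol. Now keep the functional and swap the basis set, one after the other. With the first swap, in electronic energy in the gas phase, the change from B3LYP-D3(BJ)/def2-SVP to B3LYP-D3(BJ)/6-31G(d)//B3LYP-D3(BJ)/def2-SVP moves the barrier, counted from the reactant at its lowest located minimum, by 0.5 kcal/mol: the two values count as about the same. With the second swap, in electronic energy in the gas phase, the change from B3LYP-D3(BJ)/def2-SVP to B3LYP-D3(BJ)/def2-TZVP//B3LYP-D3(BJ)/def2-SVP raises the barrier, counted from the reactant at its lowest located minimum, by 2.8 kcal/mol. Then the name in front changes. Here the basis set is the original one again: in electronic energy in the gas phase, the change from B3LYP-D3(BJ)/def2-SVP to PBE0-D3(BJ)/def2-SVP//B3LYP-D3(BJ)/def2-SVP lowers the barrier, counted from the reactant at its lowest located minimum, by 2.0 kcal/mol. The remaining level differs in both parts of its name: in electronic energy in the gas phase, the change from B3LYP-D3(BJ)/def2-SVP to ωB97X-D/6-311+G(d,p)//B3LYP-D3(BJ)/def2-SVP raises the barrier, counted from the reactant at its lowest located minimum, by 4.8 kcal/mol.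

Now the barriers themselves, in the same order, with the level of the geometry in front. The barrier in electronic energy above the reactant at its lowest located minimum in the gas phase, always with the saddle point and the minima on both sides as optimised at B3LYP-D3(BJ)/def2-SVP, comes to 25.3 kcal/mol at B3LYP-D3(BJ)/def2-SVP, 33.1 kcal/mol at B3LYP/def2-SVP, 24.8 kcal/mol at B3LYP-D3(BJ)/6-31G(d), 28.1 kcal/mol at B3LYP-D3(BJ)/def2-TZVP, 23.3 kcal/mol at PBE0-D3(BJ)/def2-SVP and 30.1 kcal/mol at ωB97X-D/6-311+G(d,p).

The same six levels also put a figure on the product against the reactant. For the ring closure the calculation has a -32.3 kcal/mol reaction energy at B3LYP-D3(BJ)/def2-SVP in the gas phase, in electronic energy, between the reactant and the product, each at its lowest located minimum. The same step then carries a -26.6 kcal/mol reaction energy at B3LYP/def2-SVP//B3LYP-D3(BJ)/def2-SVP in the gas phase, in electronic energy, between the reactant and the product, each at its lowest located minimum. Next to that stands a -33.0 kcal/mol reaction energy at B3LYP-D3(BJ)/6-31G(d)//B3LYP-D3(BJ)/def2-SVP in the gas phase, in electronic energy, between the reactant and the product, each at its lowest located minimum. The closure also comes out with a -26.6 kcal/mol reaction energy at B3LYP-D3(BJ)/def2-TZVP//B3LYP-D3(BJ)/def2-SVP in the gas phase, in electronic energy, between the reactant and the product, each at its lowest located minimum. Then comes a -42.6 kcal/mol reaction energy at PBE0-D3(BJ)/def2-SVP//B3LYP-D3(BJ)/def2-SVP in the gas phase, in electronic energy, between the reactant and the product, each at its lowest located minimum. The closing figure is a -37.2 kcal/mol reaction energy at ωB97X-D/6-311+G(d,p)//B3LYP-D3(BJ)/def2-SVP in the gas phase, in electronic energy, between the reactant and the product, each at its lowest located minimum.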